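Which bonds have to be made and broken here? Read them off the reaction as drawn: `COC(=O)[C:3](C)=[N+:5]=[N-:2].CC(C)C[C:4]#[CH:7]>>COC(=O)[C@@:3]1(C)[N:5]=[N:2][C:4](CC(C)C)=[CH:7]1`. C3-C7 forms and N2-C4 forms. The ring of the product holds C3, N5, N2, C4 and C7. Does any bond break outright? The drawing shows none that does. C3-N5 drops to a single bond, and C7-C4 is drawn triple in the alkyne and double in the ring.

As drawn, from left to right, this step is a 1,3-dipolar cycloaddition of a diazo compound to an alkyne.

Where does the saddle point of this step come from? The calculation optimised it, and the minima on both sides, at B3LYP-D3(BJ)/def2-SVP. At that saddle point the reacting atoms form a ring of five atoms, and the carbonyl group on C3 is s-trans. Every other level you meet today is a single point on those geometries. That leaves you two open questions. How high is the barrier at the geometry's own level? And how much does the number differ at the other levels?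

Fix the convention now: unless something else is named, barriers are counted from the separated molecules and given in electronic energy, in the gas phase, at B3LYP-D3(BJ)/def2-SVP.

You take the shifts in hand before the barriers, going through the levels one name at a time. What does the first single point do? From B3LYP-D3(BJ)/def2-SVP to PBE0-D3(BJ)/def2-SVP//B3LYP-D3(BJ)/def2-SVP the barrier, counted from the separated molecules, moves by 0.5 kcal/mol: the two values count as about the same; both barriers are in electronic energy in the gas phase. Change the basis set alone and you have the next case: from B3LYP-D3(BJ)/def2-SVP to PBE0-D3(BJ)/def2-TZVP//B3LYP-D3(BJ)/def2-SVP the barrier, counted from the separated molecules, rises by 2.3 kcal/mol; both barriers are in electronic energy in the gas phase. A new name opens the third case: from B3LYP-D3(BJ)/def2-SVP to ωB97X-D/def2-SVP//B3LYP-D3(BJ)/def2-SVP the barrier, counted from the separated molecules, rises by 3.5 kcal/mol; both barriers are in electronic energy in the gas phase. The fourth case is this one: from B3LYP-D3(BJ)/def2-SVP to ωB97M-V/def2-TZVP//B3LYP-D3(BJ)/def2-SVP the barrier, counted from the separated molecules, rises by 4.0 kcal/mol; both barriers are in electronic energy in the gas phase. The fifth closes the line: from B3LYP-D3(BJ)/def2-SVP to M06-2X/def2-TZVP//B3LYP-D3(BJ)/def2-SVP the barrier, counted from the separated molecules, rises by 6.5 kcal/mol; both barriers are in electronic energy in the gas phase.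

Now for the barriers themselves, in that same order. What stands at the geometry's own level? The calculation gives a 13.3 kcal/mol barrier at B3LYP-D3(BJ)/def2-SVP in the gas phase, in electronic energy, above the separated molecules. The first single point yields a 12.8 kcal/mol barrier at PBE0-D3(BJ)/def2-SVP//B3LYP-D3(BJ)/def2-SVP in the gas phase, in electronic energy, above the separated molecules. With the basis set changed, you read a 15.6 kcal/mol barrier at PBE0-D3(BJ)/def2-TZVP//B3LYP-D3(BJ)/def2-SVP in the gas phase, in electronic energy, above the separated molecules. The third case has a 16.8 kcal/mol barrier at ωB97X-D/def2-SVP//B3LYP-D3(BJ)/def2-SVP in the gas phase, in electronic energy, above the separated molecules. The fourth has a 17.3 kcal/mol barrier at ωB97M-V/def2-TZVP//B3LYP-D3(BJ)/def2-SVP in the gas phase, in electronic energy, above the separated molecules. The fifth has a 19.8 kcal/mol barrier at M06-2X/def2-TZVP//B3LYP-D3(BJ)/def2-SVP in the gas phase, in electronic energy, above the separated molecules.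

And what separates the two ends of the step? Go through the reaction energies in the same order. The geometry's own level gives a -47.5 kcal/mol reaction energy at B3LYP-D3(BJ)/def2-SVP in the gas phase, in electronic energy, between the separate, relaxed molecules of the two sides. The first two single points give a -55.6 kcal/mol reaction energy at PBE0-D3(BJ)/def2-SVP//B3LYP-D3(BJ)/def2-SVP in the gas phase, in electronic energy, between the separate, relaxed molecules of the two sides and a -50.9 kcal/mol reaction energy at PBE0-D3(BJ)/def2-TZVP//B3LYP-D3(BJ)/def2-SVP in the gas phase, in electronic energy, between the separate, relaxed molecules of the two sides. The next two give a -53.5 kcal/mol reaction energy at ωB97X-D/def2-SVP//B3LYP-D3(BJ)/def2-SVP in the gas phase, in electronic energy, between the separate, relaxed molecules of the two sides and a -50.2 kcal/mol reaction energy at ωB97M-V/def2-TZVP//B3LYP-D3(BJ)/def2-SVP in the gas phase, in electronic energy, between the separate, relaxed molecules of the two sides. The line ends with a -44.1 kcal/mol reaction energy at M06-2X/def2-TZVP//B3LYP-D3(BJ)/def2-SVP in the gas phase, in electronic energy, between the separate, relaxed molecules of the two sides.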